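The question is how the barrier of the cycloaddition `O=C[C:2]([CH:8]=[CH2:1])=[CH2:5].Fc1ccc(C[CH:4]=[O:9])cc1>>O=C[C:2]1=[CH:8][CH2:1][O:9][C@H:4](Cc2ccc(F)cc2)[CH2:5]1` responds when the formyl group on C2 is exchanged for a bromine atom, as in `Br[C:2]([CH:8]=[CH2:1])=[CH2:5].Fc1ccc(C[CH:4]=[O:9])cc1>>Fc1ccc(C[C@@H:4]2[CH2:5][C:2](Br)=[CH:8][CH2:1][O:9]2)cc1`.

Read off the drawings, the diene `O=C[C:2]([CH:8]=[CH2:1])=[CH2:5]` bears the formyl group on C2, and the diene `Br[C:2]([CH:8]=[CH2:1])=[CH2:5]` bears a bromine atom on the same carbon. The aldehyde `Fc1ccc(C[CH:4]=[O:9])cc1` is the same in both members, with a carbonyl made of C4 and O9 and a benzyl group with a fluorine atom on its ring attached to C4. Two bonds form, C5-C4 and C1-O9, and they close a ring of six atoms. C4-O9 drops to a single bond, C5-C2 drops to a single bond, C8-C1 drops to a single bond, and C2-C8 rises to a double bond. The carbon that carries the varied group takes part in neither new bond; it stands next to C5, which gains one, and next to C8, which gains none.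

From these structures the forecaster reasoned that the diene would donate into the carbonyl of the aldehyde. It reasoned that C2 would carry developing positive character at the transition state. The formyl group was expected to make the diene a poorer donor and to destabilise that character on C2. A bromine atom on C2 was expected to be roughly neutral or slightly helpful, since its lone pairs could donate into the adjacent positive centre. The forecaster concluded that the bromo member would have the lower barrier, and it guessed a size for the gap.

The level is ωB97M-V/def2-TZVP//B3LYP-D3(BJ)/def2-SVP in the gas phase, the energies are given in electronic energy and a barrier is counted from the separated molecules, unless something else is named. The blind forecast that the bromo member would have the lower barrier does not hold: the barrier in electronic energy above the separated molecules at ωB97M-V/def2-TZVP//B3LYP-D3(BJ)/def2-SVP in the gas phase for the formyl member, 22.2 kcal/mol, is lower than that for the bromo member, 23.6 kcal/mol. On the size of the gap, the blind forecast of 4.0 kcal/mol for the gap by which the bromo member would lie below the other, both barriers taken in electronic energy above the separated molecules at ωB97M-V/def2-TZVP//B3LYP-D3(BJ)/def2-SVP in the gas phase, came out 5.4 kcal/mol too large. In the calculation, the barrier in electronic energy above the separated molecules at ωB97M-V/def2-TZVP//B3LYP-D3(BJ)/def2-SVP in the gas phase of the formyl member lies 1.4 kcal/mol below that of the bromo member. Beside this stands the pair from the geometry calculation, where the barrier in electronic energy above the separated molecules at B3LYP-D3(BJ)/def2-SVP in the gas phase for the formyl member, 15.0 kcal/mol, is lower than that for the bromo member, 17.4 kcal/mol.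

Now the transition state of each member, taken bond by bond. The group on C2 stands next to C5. The bond to ask about next is C5-C4. In the optimised structures, C5-C4 at the transition state of the formyl member, 2.01 Å, is shorter than that bond at the transition state of the bromo member, 2.09 Å. C1 is joined to C8, and C8 to C2. At that end of the diene the new bond is C1-O9. In the same two structures, C1-O9 at the transition state of the formyl member, 2.09 Å, is longer than that bond at the transition state of the bromo member, 2.00 Å.

Bond orders are Wiberg bond orders in the IAO basis, at B3LYP-D3(BJ)/def2-SVP. How far has each forming bond come? The two members are about the same in the share of its change in bond order that C5-C4 has made and the share of its change in bond order that C1-O9 has made, all at the transition state. C5-C4 is further along than C1-O9 at the transition state of the formyl member. The transition state is central in both members.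

Where does the step end? The drawn products, `O=C[C:2]1=[CH:8][CH2:1][O:9][C@H:4](Cc2ccc(F)cc2)[CH2:5]1` and `Fc1ccc(C[C@@H:4]2[CH2:5][C:2](Br)=[CH:8][CH2:1][O:9]2)cc1`, each hold the new ring with a double bond between C2 and C8. The calculation finds that the reaction energy in electronic energy between the separate, relaxed molecules of the two sides at ωB97M-V/def2-TZVP//B3LYP-D3(BJ)/def2-SVP in the gas phase for the bromo member, -30.0 kcal/mol, is higher than that for the formyl member, -32.7 kcal/mol.

Which distance at the transition state goes with the lower barrier in this pair?

In this pair the lower barrier in electronic energy above the separated molecules at ωB97M-V/def2-TZVP//B3LYP-D3(BJ)/def2-SVP in the gas phase goes with the longer C1-O9 distance at the transition state.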